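Notes to self on this one exchange step. Start with what the forecaster had in front of it: the two structures, the bonds that change, the level, the medium and the question. It had no number of the calculation: no length, no energy, no charge.

The step as drawn: `[NH:8]=[CH2:6].C=[CH:3][C:4](=O)OC>>C=[CH:3][CH2:6][NH:8][C:4](=O)OC`. Partner A is `C=[CH:3][C:4](=O)OC`, which bears C3 and C4, and partner B is `[CH2:6]=[NH:8]`, which bears C6 and N8.

Reading the drawing: in partner A the vinyl carbon C3 is bonded to C4, the carbon of the ester group, which also carries the carbonyl oxygen and the methoxy oxygen. In partner B, C6 and N8 share a double bond. In the product C3 is bonded to C6, N8 is bonded to both C6 and C4, and C4 keeps its two oxygens. So C6-C3 forms, N8-C4 forms, C4-C3 breaks, and C6-N8 drops to a single bond. Two bonds form and one breaks. The reacting atoms C3, C4, N8 and C6 make a ring of four atoms at the transition state.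

The forecaster reasoned that a thermal four-centre shift should be orbitally unfavourable. It argued that cleaving a carbon-carbon bond to a carbonyl carbon should cost much. It thought that the vinyl carbon would be a poor leaving group. It expected the nitrogen lone pair to begin attacking the carbonyl carbon with the vinyl group still in place, and it thought that this would bring the cost down. It guessed a single figure for the barrier above the separated molecules.

For the geometry the forecaster reasoned that the step should be clearly exothermic, and it thought that this would pull the transition state toward the reactant side. It argued that a four-centre ring would still force old and new bonds to exist at once. It concluded that the transition state would be central. It guessed one length for the stretched C4-C3 and one for the forming N8-C4.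

Now the calculation. The path runs in one stage, and the saddle point carries a single imaginary frequency of 950i cm-1.

Take the bond that has to break. The path starts with C4-C3 measuring 1.50 Å at the reactant end of the path and passes through C4-C3 measuring 1.83 Å at the transition state. The forecast of 2.02 Å for C4-C3 came out 0.19 Å too long.

Next, the bond from nitrogen to the ester carbon. The optimised path ends with N8-C4 measuring 1.37 Å at the product end of the path and passes through N8-C4 measuring 1.64 Å at the transition state. The forecast of 1.85 Å for N8-C4 came out 0.21 Å too long.

The new carbon-carbon bond shows C6-C3 measuring 2.03 Å and C6-C3 measuring 1.51 Å at the product end of the path.

Then the motion across the saddle point. C4-C3 makes up 43% of the stretching of the three forming and breaking bonds in the imaginary mode, C6-C3 makes up 33% of the stretching of the three forming and breaking bonds in the imaginary mode and N8-C4 makes up 24% of the stretching of the three forming and breaking bonds in the imaginary mode.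

Now the energy. The level is M06-2X/def2-TZVP//B3LYP-D3(BJ)/def2-SVP in the gas phase and the energies are given in electronic energy, unless something else is named; a barrier is counted from the separated molecules.

On the frontier orbitals of the two molecules, the gap from the HOMO of partner A to the LUMO of partner B at B3LYP-D3(BJ)/def2-SVP, 7.1 eV, is larger than the gap from the HOMO of partner B to the LUMO of partner A at B3LYP-D3(BJ)/def2-SVP, 5.7 eV. Then comes the price of reshaping each partner. The electronic distortion energy of partner A at B3LYP-D3(BJ)/def2-SVP in the gas phase, 56.4 kcal/mol, is larger than that of partner B, 8.8 kcal/mol. The 56.4 kcal/mol of electronic energy to distort partner A, the 8.8 kcal/mol of electronic energy to distort partner B and the electronic interaction energy of 15.0 kcal/mol between them add up to the barrier of 80.2 kcal/mol in electronic energy above the separated molecules at B3LYP-D3(BJ)/def2-SVP in the gas phase. The calculation ends up with a barrier in electronic energy above the separated molecules at M06-2X/def2-TZVP//B3LYP-D3(BJ)/def2-SVP in the gas phase that comes to 84.0 kcal/mol. The blind forecast of 52.0 kcal/mol for the barrier in electronic energy above the separated molecules at M06-2X/def2-TZVP//B3LYP-D3(BJ)/def2-SVP in the gas phase came out 32.0 kcal/mol too low.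

Last question: the look of the transition state. The bond orders are of Wiberg's kind, in the IAO basis and the charges are IAO charges, at B3LYP-D3(BJ)/def2-SVP.

Charges come in pairs here. The path starts with -0.19 e on C3 at the reactant end of the path and reaches -0.28 e on C3 at the transition state. The other end of the new carbon-carbon bond starts with -0.08 e on C6 at the reactant end of the path and reaches 0.00 e on C6 at the transition state.

For the bonds themselves, the saddle point has C6-C3 with a bond order of 0.40, N8-C4 with a bond order of 0.67 and C4-C3 with a bond order of 0.57. The link between the two atoms of partner B stands with C6-N8 with a bond order of 1.36. Counted as progress, C6-C3 has covered 39% of the way to its product bond order, N8-C4 has covered 57% of the way to its product bond order and C4-C3 has covered 44% of the way to its product bond order. On average the three forming and breaking bonds stand at 47% of their change in bond order. The blind forecast that the transition state would be central holds: the transition state is central.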